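Let us start with the bonds. In `C[C:1]1(C)NC(O)[CH:4]1[OH:3]` two bonds break: O3-H3 breaks and C1-C4 breaks. One bond forms: C1-H3 is the new bond, and C4-O3 rises to a double bond. You can read the result off the product, `C[CH:1](C)NC(O)[CH:4]=[O:3]`.

What does that mean for the skeleton? C1 and C4 are neighbours in a ring of four atoms as drawn, a ring that also holds the nitrogen and the carbon that bears the other hydroxyl group. Once C1-C4 is lost, that ring is open, and the product is a chain. C1 keeps its two methyl groups and its nitrogen and takes up H3. C4 keeps its own hydrogen and becomes an aldehyde carbon.

Which atoms are at work at the saddle point? C1, C4, O3 and H3, and there the reacting atoms form a ring of four atoms: H3 passes from O3 to C1 across the very bond that opens.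

Now you need an energy, and an energy always has a level attached to it. The convention is this: energies are given in electronic energy at B3LYP-D3(BJ)/def2-SVP in the gas phase, unless something else is named, and a barrier is counted from the minimum at the reactant end of the path. The saddle point and the minima on both sides of it were optimised at this level; every other level is a single point on those geometries.

Two questions are open. What does the dispersion term do to the barrier? What does going to the other level do to it?

Take the dispersion term to begin with: at B3LYP-D3(BJ)/def2-SVP, in electronic energy, the D3(BJ) dispersion term moves the barrier, counted from the minimum at the reactant end of the path, by 0.2 kcal/mol, which counts as about the same.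

Then comes the other level: in electronic energy in the gas phase, the change from B3LYP-D3(BJ)/def2-SVP to ωB97M-V/def2-TZVP//B3LYP-D3(BJ)/def2-SVP raises the barrier, counted from the minimum at the reactant end of the path, by 2.4 kcal/mol.

How high is the barrier itself at each of the three levels? With the shifts in hand you can take the barriers in turn: on the geometries optimised at B3LYP-D3(BJ)/def2-SVP, the saddle point's and those of the minima on both sides, the barrier in electronic energy above the minimum at the reactant end of the path in the gas phase comes to 76.2 kcal/mol at B3LYP-D3(BJ)/def2-SVP, 76.4 kcal/mol at B3LYP/def2-SVP and 78.7 kcal/mol at ωB97M-V/def2-TZVP.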